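`[CH:6]#[N+:4][NH-:2].CC(=O)c1ccc([C:5]#[CH:8])cc1`

The two bonds to be made are C6-C5 and N2-C8, in `[CH:6]#[N+:4][NH-:2].CC(=O)c1ccc([C:5]#[CH:8])cc1>>CC(=O)c1ccc(-[c:5]2[cH:6][n:4][nH:2][cH:8]2)cc1`. No bond has to break. The nitrile imine carries a formal plus charge on N4 and a formal minus charge on N2, and C6 bears one hydrogen. In the alkyne, C5 bears the aryl ring with its acetyl group, and C8 bears a hydrogen. C6 meets C5 and N2 meets C8, so a ring of five atoms closes: C5, C6, N4, N2 and C8. C6-N4 and C5-C8 are drawn as triple bonds on the left, and both stand in the new ring on the right.

What kind of step is this? As drawn, from left to right, this step is a 1,3-dipolar cycloaddition of a nitrile imine to an alkyne.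

Where do the structures come from? The saddle point and the minima on both sides were optimised at B3LYP-D3(BJ)/def2-SVP, in the gas phase. At the saddle point the reacting atoms form a ring of five atoms. Every other level is a single point on those structures.

How far does the barrier shift from one level to another? Unless something else is named, barriers are counted from the separated molecules and given in electronic energy, in the gas phase, at B3LYP-D3(BJ)/def2-SVP. One single point keeps the basis set, and going from B3LYP-D3(BJ)/def2-SVP to B3LYP/def2-SVP//B3LYP-D3(BJ)/def2-SVP, in electronic energy in the gas phase, raises the barrier, counted from the separated molecules, by 5.1 kcal/mol. Another changes both functional and basis set, and going from B3LYP-D3(BJ)/def2-SVP to M06-2X/def2-TZVP//B3LYP-D3(BJ)/def2-SVP, in electronic energy in the gas phase, raises the barrier, counted from the separated molecules, by 4.0 kcal/mol. A third keeps the basis set again, and going from B3LYP-D3(BJ)/def2-SVP to PBE0-D3(BJ)/def2-SVP//B3LYP-D3(BJ)/def2-SVP, in electronic energy in the gas phase, moves the barrier, counted from the separated molecules, by 1.0 kcal/mol: the two values count as about the same. The remaining two share one functional and differ in basis set. Going from B3LYP-D3(BJ)/def2-SVP to ωB97X-D/6-311+G(d,p)//B3LYP-D3(BJ)/def2-SVP, in electronic energy in the gas phase, raises the barrier, counted from the separated molecules, by 2.9 kcal/mol. Going from B3LYP-D3(BJ)/def2-SVP to ωB97X-D/def2-SVP//B3LYP-D3(BJ)/def2-SVP, in electronic energy in the gas phase, raises the barrier, counted from the separated molecules, by 2.3 kcal/mol.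

What are the barriers themselves? Level after level on the same structures (the saddle point and the minima on both sides, from B3LYP-D3(BJ)/def2-SVP), the barrier in electronic energy above the separated molecules in the gas phase reads 6.8 kcal/mol at B3LYP-D3(BJ)/def2-SVP, 11.9 kcal/mol at B3LYP/def2-SVP, 10.8 kcal/mol at M06-2X/def2-TZVP, 5.8 kcal/mol at PBE0-D3(BJ)/def2-SVP, 9.7 kcal/mol at ωB97X-D/6-311+G(d,p) and 9.1 kcal/mol at ωB97X-D/def2-SVP.

And what does the whole step come to, from the two separate molecules to the finished ring? The calculation gives a reaction energy that comes to -109.9 kcal/mol in electronic energy between the separate, relaxed molecules of the two sides at B3LYP-D3(BJ)/def2-SVP in the gas phase. Next stands a reaction energy that comes to -104.6 kcal/mol in electronic energy between the separate, relaxed molecules of the two sides at B3LYP/def2-SVP//B3LYP-D3(BJ)/def2-SVP in the gas phase. Then comes a reaction energy that comes to -107.9 kcal/mol in electronic energy between the separate, relaxed molecules of the two sides at M06-2X/def2-TZVP//B3LYP-D3(BJ)/def2-SVP in the gas phase. The step also shows a reaction energy that comes to -121.1 kcal/mol in electronic energy between the separate, relaxed molecules of the two sides at PBE0-D3(BJ)/def2-SVP//B3LYP-D3(BJ)/def2-SVP in the gas phase. Beside it stands a reaction energy that comes to -111.8 kcal/mol in electronic energy between the separate, relaxed molecules of the two sides at ωB97X-D/6-311+G(d,p)//B3LYP-D3(BJ)/def2-SVP in the gas phase. The last single point yields a reaction energy that comes to -118.5 kcal/mol in electronic energy between the separate, relaxed molecules of the two sides at ωB97X-D/def2-SVP//B3LYP-D3(BJ)/def2-SVP in the gas phase.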